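Study notes on one step, drawing first: in `N=C1OC[CH2:8][O:2]1>>[H][H].[H]/N=C1\OC[C-:8]=[O+:2]1` the reacting carbon C8 is a ring methylene carrying H8a and H8b, and its neighbour O2 is a ring oxygen that ties it to the ring carbon bearing the exocyclic imine group. Sorted by what happens to the bonds, this step stands with steps that start from one molecule, from two public data sets, recomputed at one level, in which likewise a hydrogen-hydrogen bond forms, two carbon-hydrogen bonds break and a carbon-oxygen single bond becomes a double bond. The class takes in which changing bonds share an atom and leaves out all else in a structure; in size the members go up to 8 non-hydrogen atoms.

The reactant is a single neutral molecule with a five-membered ring of three carbons and two oxygens: the imine carbon sits between the two oxygens, and the two methylene carbons sit side by side opposite it. C8 has four neighbours as drawn: H8a, H8b, O2 and the unlabelled methylene carbon. O2 has two neighbours, C8 and the imine carbon, and bears no charge. Both bonds that break stand on C8: C8-H8a and C8-H8b break, H8a-H8b forms, and O2-C8 rises to a double bond. At the saddle point C8, H8a and H8b form a three-membered ring, and O2 lies outside it. One molecule gives two species. One is a hydrogen molecule, made of H8a and H8b. The other is the ring, where C8 now bears no hydrogen and a formal negative charge, and O2 bears a formal positive charge.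

In this class one molecule passes through the saddle point; its barriers here are measured from the minimum at the reactant end of the path, at B3LYP-D3(BJ)/def2-SVP, on that level's own geometries and harmonic frequencies, the gas ideal at 1 atm, 298.15 K. A free energy of activation holds more than the electronic barrier: the changes in zero-point energy and thermal enthalpy, and the entropy change times minus the temperature. This step's barrier goes from 89.0 kcal/mol in electronic energy to 82.5 kcal/mol in free energy: by -6.5 kcal/mol. Counted over 64 of the class's steps, the correction has a median of -6.5 kcal/mol; the middle four fifths reach from -7.2 kcal/mol to -6.1 kcal/mol; the step told here lies inside that range. For a further step of the class: its electronic barrier less 6.5 kcal/mol, margin 0.7 kcal/mol: enough in at least four of five counted steps. 89.0 kcal/mol less 6.5 kcal/mol leaves 82.5 kcal/mol; computed: 82.5 kcal/mol; the gap, 0.0 kcal/mol, lies inside the margin.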